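Good morning, and please put this on the board before we say anything about it: `C[CH:6]([CH3:4])[S@@+:7](C)[CH-:8]c1ccc(Cl)cc1>>C[CH:6]=[CH2:4].C[S:7][CH2:8]c1ccc(Cl)cc1`. The forecaster thought of C8 as an internal base the moment these structures came up. Now read the rest off the drawing with me. S7 bears the positive charge and C8, right beside it, bears the negative one. The chlorophenyl ring is attached to C8, and S7 also carries a methyl group. C6 is the central carbon of the isopropyl group on S7, C4 is one of the methyl carbons of that group, and H4 is attached to C4. Comparing the two sides, you see that H4-C8 forms, whereas H4-C4 and C6-S7 break.

The step drawn here, read from left to right, is an alpha',beta elimination of a free sulfonium ylide over five centres, the ylide carbon taking the beta hydrogen, giving an alkene and a sulfide.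

What can you reason out from the structures alone? The forecaster reasoned that C8 should pull H4 off C4, with C6-S7 cleaving in the same event. It reasoned that the chlorophenyl ring should temper the basicity of C8 and should raise the cost of the proton transfer. The forecaster argued that the methyl group on C6 should weaken C6-S7, and that the positive sulfur should be a good leaving partner. The forecaster judged that these pulls on the barrier should offset each other, and that the step should be reasonably facile. From that balance it reasoned toward a single figure for the barrier.

And the saddle point itself? The forecaster expected the proton transfer to be about midway, with H4-C4 stretched and H4-C8 still long. It expected C6-S7 to stretch considerably, with the alkene already partly formed. The forecaster concluded that both breaking bonds should stand near the middle of their change, and that the transition state should be central.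

Now let us open the calculation and take the height of the climb. For everything that comes now, unless something else is named, an energy here is an electronic energy at ωB97M-V/def2-TZVP on geometries from B3LYP-D3(BJ)/def2-SVP in the gas phase and a barrier is counted from the minimum at the reactant end of the path. The calculation gives a 21.9 kcal/mol barrier above the minimum at the reactant end of the path, in electronic energy at ωB97M-V/def2-TZVP//B3LYP-D3(BJ)/def2-SVP in the gas phase. The blind forecast of 24.0 kcal/mol for the barrier in electronic energy above the minimum at the reactant end of the path at ωB97M-V/def2-TZVP//B3LYP-D3(BJ)/def2-SVP in the gas phase turned out 2.1 kcal/mol too high. And where does the path end? It closes with a reaction energy that comes to -26.1 kcal/mol between the minima at the two ends of the path, in electronic energy at ωB97M-V/def2-TZVP//B3LYP-D3(BJ)/def2-SVP in the gas phase. What lies between the two ends? The path has a single stage.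

Turn next to the geometry, and take the bonds one at a time. For the bond that loses its hydrogen, the path starts from an H4-C4 distance of 1.10 Å at the reactant end of the path and arrives at an H4-C4 distance of 1.22 Å at the transition state. The forecast of 1.35 Å for H4-C4 turned out 0.13 Å too long. Across the transferring hydrogen, the optimised saddle point has an H4-C8 distance of 1.68 Å, and the path ends with an H4-C8 distance of 1.10 Å at the product end of the path.

What about sulfur and its carbon? The path starts from a C6-S7 distance of 1.91 Å at the reactant end of the path and arrives at a C6-S7 distance of 2.51 Å at the transition state. The forecast of 2.35 Å for C6-S7 turned out 0.16 Å too short. The saddle point also has an angle H4-C4-C6-S7 of -1° at the transition state.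

Lengths alone make different bonds hard to compare, so we need a common measure. For this part of the argument, by bond order is meant the Wiberg bond order in the IAO basis, by charge the IAO charge, at B3LYP-D3(BJ)/def2-SVP. You can follow the charges on the sulfur, with 0.72 e on S7 at the reactant end of the path and 0.38 e on S7 at the transition state. On the ylide carbon you find -0.59 e on C8 at the reactant end of the path and -0.42 e on C8 at the transition state.

Which bond orders does the saddle point carry? It has H4-C8 with a bond order of 0.25, H4-C4 with a bond order of 0.68 and C6-S7 with a bond order of 0.34. Between the two carbons of the coming alkene, the structure has C4-C6 with a bond order of 1.27.

How far has each bond come? Put each one on a scale running from reactant to product. H4-C8 has covered 26% of the way to its product bond order, and H4-C4 has covered 29% of the way to its product bond order. Along the path H4-C4 and H4-C8 change together, and at the transition state, H4-C4 and H4-C8 are about equally far along. C6-S7 has covered 57% of the way to its product bond order at the transition state. C6-S7 is further along than H4-C8 at the transition state, and C6-S7 is further along than H4-C4 at the transition state.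

That leaves the look of the saddle point as a whole. On average the three forming and breaking bonds stand at 37% of their change in bond order at the transition state. The blind forecast that the transition state would be central does not hold: the transition state is early.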